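The hydrogen member: `[CH2:2]=[N+:1]=[N-:9].c1cc(C[C:3]#[CH:6])co1>>c1cc(C[C:3]2=[CH:6][N:9]=[N:1][CH2:2]2)co1`. The methoxycarbonyl member: `COC(=O)[CH:2]=[N+:1]=[N-:9].c1cc(C[C:3]#[CH:6])co1>>COC(=O)[C@@H:2]1[N:1]=[N:9][CH:6]=[C:3]1Cc1ccoc1`. One class holds both reactions shown: taken from left to right as drawn, either one is a 1,3-dipolar cycloaddition of a diazo compound to an alkyne.

Both members have the same alkyne on the left-hand side, `[CH:6]#[C:3]Cc1ccoc1`: C3 and C6 are joined by a triple bond, C6 carries a hydrogen, and C3 carries a methylene group that links it to a furan ring. Opposite it stands a diazo unit with the atoms C2, N1 and N9 in a row, a formal positive charge on N1 and a formal negative charge on N9. The right-hand side of each reaction is one molecule, with a five-membered ring of C2, C3, C6, N9 and N1. The bonds new on that side are C2-C3 and N9-C6, the same two in both members, and they close the ring. C2-N1 drops to a single bond, C3-C6 is a double bond there, and the formal charges on N1 and N9 are gone. No pair of atoms bonded on the left-hand side is parted on the right-hand side.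

The one group changed stands on C2. In the hydrogen member, `[CH2:2]=[N+:1]=[N-:9]`, C2 bears two hydrogens; in the methoxycarbonyl member, `COC(=O)[CH:2]=[N+:1]=[N-:9]`, the methoxycarbonyl group takes the place of one of them, joined to C2 through its carbonyl carbon. C2 is an atom whose bonds change, and the group sits directly on it. On the right-hand side the group is still on C2, now a ring carbon bonded to N1 and C3, as in `COC(=O)[C@@H]1N=NC=C1Cc1ccoc1`, where the hydrogen member has `C1=C(Cc2ccoc2)CN=N1`.

At neither level is a structure relaxed again: reactants and products stand as optimised at B3LYP-D3(BJ)/def2-SVP; the four reaction energies are electronic energies, computed for the gas phase; lower means further towards the negative; at 1.0 kcal/mol or less apart, two reaction energies are too close to call; right-hand side less left-hand side, taken between the separate, relaxed molecules of the two sides: that is either member's reaction energy. The hydrogen member's reaction energy at B3LYP-D3(BJ)/def2-SVP amounts to -55.7 kcal/mol, the methoxycarbonyl member's to -48.1 kcal/mol: the hydrogen member is lower in reaction energy by 7.6 kcal/mol. At B3LYP-D3(BJ)/def2-TZVP the reaction energy of the hydrogen member is -50.7 kcal/mol and that of the methoxycarbonyl member -42.1 kcal/mol; the hydrogen member's reaction energy is the lower of the two, by 8.6 kcal/mol. The methoxycarbonyl member's reaction energy less the hydrogen member's equals the energy of an exchange on paper, in which the methoxycarbonyl member's reaction runs forwards and the hydrogen member's backwards. Putting B3LYP-D3(BJ)/def2-TZVP in place of B3LYP-D3(BJ)/def2-SVP shifts the hydrogen member's reaction energy by +5.0 kcal/mol and the methoxycarbonyl member's by +6.0 kcal/mol: the difference goes from +7.6 kcal/mol to +8.6 kcal/mol, a change of 1.0 kcal/mol. From 491 reactions of this class 566 pairs were formed and counted: the median shift of a reaction energy is 5.3 kcal/mol in size, the median change of a difference 0.6 kcal/mol; eight in ten differences change by 1.2 kcal/mol or less; a lower member is named at B3LYP-D3(BJ)/def2-SVP in 448 pairs; at B3LYP-D3(BJ)/def2-TZVP that member stays lower in 390, gives way in 3, and the call is too close in 55; this pair is one of the pairs counted for the class. In the case of one more pair from this class, take the difference at B3LYP-D3(BJ)/def2-TZVP to be its value at B3LYP-D3(BJ)/def2-SVP: within 1.2 kcal/mol of that value eight times out of ten; the ranking is kept in 390 of 448 ranked pairs; for a single reaction energy the median shift is 5.3 kcal/mol: at least twice a difference's 0.6 kcal/mol; the counts compare one setting with the other and give no verdict on either level. Held against that rule, this pair's difference changes by 1.0 kcal/mol, within the rule's 1.2 kcal/mol; the hydrogen member stays the lower member, at B3LYP-D3(BJ)/def2-SVP and at B3LYP-D3(BJ)/def2-TZVP.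

How often such an estimate holds was counted on some computed cases of the class; for further cases it may hold less often.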